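What does the transition state of this step look like, and how high is the climb to reach it: `O=C(c1ccc([C:2]2=[CH:10][C:9](=[O:4])[C:1](=[O:5])[O:8]2)cc1)C(F)(F)F>>O=C(c1ccc([C:2]([CH:10]=[C:9]=[O:4])=[O:8])cc1)C(F)(F)F.[C-:1]#[O+:5]`?

On seeing the structures, the forecaster pictured C1 and O5 leaving the five-membered ring as one small molecule. It pictured the other four ring atoms unfolding into a ketene. The step drawn here, read from left to right, is a loss of carbon monoxide from a furan-2,3-dione to an alpha-oxoketene.

Let us read the drawing slowly before going on. Count the ring and you get five atoms: O8, C1, C9, C10 and C2. C1 bears O5, C9 bears O4, and C2 carries a benzene ring with a trifluoroacetyl group in the para position. Two bonds break, O8-C1 and C1-C9, and both belong to C1. Keep your eye on that carbon, since every change of connection happens there. On the right of the arrow, O8-C2 rises to a double bond, C9-C10 rises to a double bond, C1-O5 rises to a triple bond and C10-C2 drops to a single bond.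

Now follow the reasoning on the two breaking bonds. The forecaster judged O8-C1 to be the weaker of the pair, an acyl-oxygen bond in a ring. The forecaster reasoned that stretching it would put negative charge on O8. That charge, the forecaster mistakenly thought, should flow into the incipient ketone carbonyl and on into the benzene ring, where the para trifluoroacetyl group would stabilise it; such an enolate charge actually spreads to C10 and O4, not into the benzene ring. C1 was thought to become acylium-like, stabilised by O5. The forecaster expected C1-C9 to trail, since the ketene would be poorly stabilised until the oxygen side had relaxed. O8-C1 should therefore be clearly longer than C1-C9 at the transition state.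

The climb came next. The forecaster argued that losing a small, very stable molecule should keep the barrier in check despite two sigma bonds being cleaved. It also expected the product pair to gain a great deal of entropy. From its earlier picture of the charge flow, it reasoned that the para group should lower the barrier slightly by helping the charge separation. The forecaster concluded that the transition state would be central, with both bonds stretched and the ketene only partly developed.

Now we can turn to the calculation, one bond at a time. Take O8-C1. The optimised ring opens the path with an O8-C1 distance of 1.39 Å at the reactant end of the path, and the path arrives at an O8-C1 distance of 2.08 Å at the transition state. The forecast of 2.05 Å for O8-C1 is 0.03 Å shorter than the calculated value and counts as a hit.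

Now C1-C9. Here the path runs from a C1-C9 distance of 1.56 Å at the reactant end of the path to a C1-C9 distance of 2.06 Å at the transition state. The forecast of 1.85 Å for C1-C9 is 0.21 Å shorter than the calculated value.

The optimised saddle point has a single imaginary frequency of 270i cm-1. How is the motion in that mode shared out? O8-C1 makes up 34% of the stretching of the two breaking bonds in the imaginary mode, and C1-C9 makes up 66% of the stretching of the two breaking bonds in the imaginary mode.

Bond orders come next. Charges are IAO charges and bond orders are Wiberg bond orders in the IAO basis, at B3LYP-D3(BJ)/def2-SVP. The calculation assigns an O8-C1 bond order of 0.24 at the transition state and a C1-C9 bond order of 0.37. Around them stand an O8-C2 bond order of 1.56, a C1-O5 bond order of 2.40 and an O4-C9 bond order of 1.95.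

How far has each breaking bond travelled? O8-C1 has covered 76% of the way to its product bond order, and C1-C9 has covered 58% of the way to its product bond order. The two breaking bonds have made 67% of their change in bond order on average. The blind forecast that the transition state would be central does not hold: the saddle point is late. Along the path the bonds change in one stage, and along the path O8-C1 changes before C1-C9.

That leaves the energy, and here a convention has to be fixed. Unless something else is named, an energy here is a free energy (harmonic, 1 M) at B3LYP-D3(BJ)/def2-TZVP on geometries from B3LYP-D3(BJ)/def2-SVP in the gas phase, and a barrier is counted from the reactant at its lowest located minimum. Comparing the two ends of the step, the calculation arrives at a reaction energy of 0.7 kcal/mol in free energy (harmonic, 1 M) between the separate, relaxed molecules of the two sides at B3LYP-D3(BJ)/def2-TZVP//B3LYP-D3(BJ)/def2-SVP in the gas phase.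

Does a surrounding continuum move the barrier? Going from the gas phase to the SMD (solvation model based on density) continuum model of toluene at B3LYP-D3(BJ)/def2-SVP, in electronic energy, raises the barrier, counted from the reactant at its lowest located minimum, by 2.9 kcal/mol, and going from the gas phase to the SMD (solvation model based on density) continuum model of acetonitrile at B3LYP-D3(BJ)/def2-SVP, in electronic energy, raises the barrier, counted from the reactant at its lowest located minimum, by 4.8 kcal/mol.

How much does the choice of functional and basis set matter for the barrier? With the saddle point and the minima on both sides kept as optimised at B3LYP-D3(BJ)/def2-SVP, the barrier in free energy (harmonic, 1 M) above the reactant at its lowest located minimum in the gas phase comes to 23.7 kcal/mol at B3LYP-D3(BJ)/def2-SVP, 22.7 kcal/mol at B3LYP-D3(BJ)/6-31G(d), 23.5 kcal/mol at M06-2X/6-311+G(d,p), 27.5 kcal/mol at PBE0-D3(BJ)/def2-TZVP and 20.4 kcal/mol at B3LYP-D3(BJ)/def2-TZVP. The blind forecast of 29.0 kcal/mol for the barrier in free energy (harmonic, 1 M) above the reactant at its lowest located minimum at B3LYP-D3(BJ)/def2-TZVP//B3LYP-D3(BJ)/def2-SVP in the gas phase lies 8.6 kcal/mol over the calculated value.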